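On seeing the two structures, the forecaster thought of a dipole adding across an alkene in a single step that would close a ring. The forecaster reasoned that the carbon end of the diazo unit would be its nucleophilic terminus. It reasoned that the amide group would leave the terminal methylene of the alkene as the electrophilic site. The forecaster concluded that the filled orbital of the dipole should meet the empty orbital of the alkene at those two carbons. The carbon-carbon contact was therefore expected to be the shorter of the two at the saddle point, and the nitrogen-carbon contact was expected to be the longer. For the s-cis arrangement the forecaster assumed that the amide would stay conjugated with the reacting double bond, and it thought that both substituents would help the addition. The forecaster judged that the step should release heat and that the dipole should be reactive. An early saddle point was what the forecaster expected for those reasons, with both new bonds still long.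

Let us put the molecules on the board before we go to any number. We have `[N-:8]=[N+:5]=[CH:9]c1ccccc1` and `[CH2:6]=[CH:3]C(N)=O`, and partner A is `[N-:8]=[N+:5]=[CH:9]c1ccccc1`, which bears N5, N8 and C9, and partner B is `[CH2:6]=[CH:3]C(N)=O`, which bears C3 and C6. Reading the drawing, C9 carries the phenyl ring and is joined to N5, which is joined to N8. C3 carries the amide group and C6 is the methylene end. In the product `NC(=O)[C@H:3]1[CH2:6][C@@H:9](c2ccccc2)[N:5]=[N:8]1` we see a five-membered ring. C9-C6 forms and N8-C3 forms, and those are the two new bonds. C6-C3 drops to a single bond, and C9-N5 drops to a single bond as well. The nitrogen-nitrogen double bond is what remains of the diazo unit.

Now we ask where the atoms stand at the top of the path. The reacting atoms form a ring of five there, with the amide carbonyl group s-cis to the reacting double bond beside it, and the optimised structure has a single imaginary frequency of 408i cm-1. We take the carbon-carbon contact: the calculation finds C9-C6 measuring 2.15 Å at the transition state. On this distance, the forecast of 2.22 Å for C9-C6 was 0.07 Å too long, which counts as a hit. Then we look across the ring, where the same structure shows N8-C3 measuring 2.36 Å. The forecast of 2.62 Å for N8-C3 was 0.26 Å too long. For scale, the finished ring has C9-C6 measuring 1.54 Å at the product end of the path and N8-C3 measuring 1.49 Å.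

Lengths are one way of looking, and the sharing of electrons is another. A word on terms for us all: by bond order is meant the Wiberg bond order in the IAO basis, by charge the IAO charge, at B3LYP-D3(BJ)/def2-SVP. In that measure, C9-C6 has covered 40% of the way to its product bond order at the transition state, and N8-C3 has covered 25% of the way to its product bond order. Putting both bonds in one figure, the two forming bonds have made 32% of their change in bond order on average. As to where on the path this point lies, the blind forecast that the transition state would be early holds: the saddle point is early.

We can also ask which way charge moves between the two molecules. At the frontier orbitals, the gap from the HOMO of partner A to the LUMO of partner B at B3LYP-D3(BJ)/def2-SVP, 4.6 eV, is smaller than the gap from the HOMO of partner B to the LUMO of partner A at B3LYP-D3(BJ)/def2-SVP, 5.2 eV. In the computed charges, partner A has given up 0.14 e of charge at the transition state. Along the whole course, along the path the bonds change in one stage.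

What remains is the height of the climb. Our convention for energies: unless something else is named, an energy here is an enthalpy at ωB97X-D/def2-TZVP on geometries from B3LYP-D3(BJ)/def2-SVP in the gas phase, and a barrier is counted from the separated molecules. For the overall change we get a reaction energy of -31.5 kcal/mol in enthalpy between the separate, relaxed molecules of the two sides at ωB97X-D/def2-TZVP//B3LYP-D3(BJ)/def2-SVP in the gas phase. The climb itself comes out as an 11.5 kcal/mol barrier in enthalpy above the separated molecules at ωB97X-D/def2-TZVP//B3LYP-D3(BJ)/def2-SVP in the gas phase. Regarding that height, the blind forecast of 10.0 kcal/mol for the barrier in enthalpy above the separated molecules at ωB97X-D/def2-TZVP//B3LYP-D3(BJ)/def2-SVP in the gas phase was 1.5 kcal/mol too low, which counts as a hit.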